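`[Rh+2:1]<-1<-2<-3<-4([O:2]C(C)=[O:4])(<-[n:5]5c(-c6[cH:3]c7c(cccc7)c(n6)OC)cccc5)<-[cH-]5[cH]4[cH]1[cH]3[cH]25`

The organic partner is a methoxyisoquinoline with a pyridine ring on the carbon next to C3, and it sits on rhodium through the pyridine nitrogen N5. The pyridyl methoxyisoquinoline rhodium complex looks like this: `[Rh+2:1]<-1<-2<-3<-4([O:2]C(C)=[O:4])(<-[n:5]5c(-c6[cH:3]c7c(cccc7)c(n6)OC)cccc5)<-[cH-]5[cH]4[cH]1[cH]3[cH]25>>[Rh+2:1]<-1<-2<-3<-45(<-[cH]6[cH]4[cH]3[cH]1[cH-]62)(<-[O:2]=C(C)[OH:4])<-[n:5]1c(cccc1)-c1nc(OC)c2c(cccc2)[c:3]51`

What happens here is a carbon-hydrogen cleavage at rhodium in which a bound carboxylate takes the hydrogen. At the start Rh1 holds cyclopentadienyl and acetate. The drawing leaves it out, but at the start C3 is in contact with Rh1. Energies and geometries come from OrbMol v2, a neural network potential. As drawn, Rh1-C3 and H3-O4 form, and C3-H3 breaks.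

The forecaster saw the kind of step, the drawing and a short note on the start, and no number. It read Rh1 as a fairly electrophilic cationic centre, the plain cyclopentadienyl ring being less electron-rich than a permethylated one, with N5 anchoring the substrate and O4 left free to reach H3. With C3 already touching Rh1, it reasoned that the costly opening of the acetate and approach of the arene had largely been paid, leaving mainly a proton transfer within a six-membered ring and a modest barrier. It allowed a little extra cost for twist and peri crowding from the fused ring beside C3, and gave the remote methoxy group only a faint electronic role. It pictured a saddle point fairly late in metal-carbon bonding, with the proton shared between C3 and O4. For the end, it weighed a strong metal-aryl bond and a planar chelate against the swap of a basic carboxylate for a weaker neutral donor, acetic acid held through O2, and settled on mild exothermicity.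

Now the calculation. OrbMol v2 approximates ωB97M-V/def2-TZVPD; a small network taught at that level on similar steps corrected its electronic energies. The whole is a cation with one charge, taken without a counterion. Gas-phase electronic energy is meant, counted from the starting minimum. The step costs a 5.1 kcal/mol barrier. The barrier belongs to a single starting conformer. On the barrier the forecaster said 10.0 kcal/mol, which is 4.9 kcal/mol too high. The barrier is counted from the form with a free carboxylate arm, not from the chelate. Electronic energies hold no zero-point energy, while a hydrogen moves in this step.

The step ends 11.0 kcal/mol below its start, and that leaves 16.1 kcal/mol for the reverse step. On end minus start the forecaster offered -4.5 kcal/mol, which is 6.5 kcal/mol too high.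

On to the geometry. Rh1-C3 stands at 2.15 Å in the transition state, against 2.37 Å at the start and 2.04 Å at the end. On Rh1-C3 at the saddle point the forecaster named 2.20 Å, which is 0.05 Å too long. C3-H3 is 1.09 Å at the start and 1.30 Å at the saddle point. The guess for C3-H3 at the saddle, 1.33 Å, came out 0.03 Å too long. H3-O4 goes from 1.33 Å at the saddle point to 0.99 Å at the end, and the angle C3-H3-O4 measures 176° at the saddle point. The acetate stays on the metal through O2 the whole way, ending as acetic acid: Rh1-O2 goes from 2.03 Å through 2.07 Å in the transition state to 2.13 Å. The angle O2-Rh1-C3 is 98° at the saddle. The new five-membered ring holds Rh1, N5, two ring carbons and C3, and the angle N5-Rh1-C3 goes from 78° at the transition state to 79° at the end. The earlier and later steps of the cycle were left out.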